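`CCOC(=O)[C:4]1=[CH:6][S:5][C:8](C)(C)[CH:2]=[CH:3]1`

Two methyl groups sit on C8, the saturated ring carbon bonded to sulfur S5, and an ethyl ester group sits on C4, while C6, the ring carbon between C4 and S5, carries one hydrogen: `CCOC(=O)[C:4]1=[CH:6][S:5][C:8](C)(C)[CH:2]=[CH:3]1>>CCOC(=O)/[C:4]([CH:6]=[S:5])=[CH:3]/[CH:2]=[C:8](C)C`. As drawn, from left to right, this step is a six-electron ring opening of a 2H-thiopyran, in which the bond from sulfur to the saturated ring carbon breaks, to an open-chain thiocarbonyl compound with a cis middle double bond. What do you see in the six-membered ring of the reactant? S5 has two single bonds, one to C6 and one to C8. C4 is double-bonded to C6, C2 is double-bonded to C3, and the single bond C3-C4 joins those two double bonds. Which bond goes? S5-C8 breaks, and the ring opens. And what happens to the other ring bonds? S5-C6 rises to a double bond, and C4-C6 drops to a single bond. C3-C4 rises to a double bond, C2-C3 drops to a single bond, and C8-C2 rises to a double bond. What do you find at the new chain ends? C8 bears its two methyl groups on the new double bond to C2, and the new thiocarbonyl group of C6 and S5 stands on C4 beside the ester group. Gas phase, electronic energies, barriers from the reactant at its lowest located minimum; the geometries come from B3LYP-D3(BJ)/def2-SVP. Between B3LYP-D3(BJ)/def2-SVP and B3LYP-D3(BJ)/def2-TZVP this step's barrier moves by +0.6 kcal/mol: from 23.2 kcal/mol to 23.8 kcal/mol. In its class the 290 steps computed alike have a median move of +0.3 kcal/mol; the middle eight tenths reach from +0.1 kcal/mol to +0.7 kcal/mol: this step lies inside that span. A small median move, +0.3 kcal/mol: the allowance is what to mind; the barrier at B3LYP-D3(BJ)/def2-TZVP of a next step computed alike is estimated by its barrier at B3LYP-D3(BJ)/def2-SVP with the class's median added, give or take 0.4 kcal/mol: the sum lay that near in eight of ten or more of the steps counted. This step's own barriers, 23.2 kcal/mol at B3LYP-D3(BJ)/def2-SVP and 23.8 kcal/mol at B3LYP-D3(BJ)/def2-TZVP, differ by 0.6 kcal/mol; after the median is added the sum, 23.5 kcal/mol, stands 0.3 kcal/mol away, within the allowance. This step belongs to the 290 steps counted. On the same geometries the more reliable ωB97M-V/def2-TZVP gives this step a barrier of 30.9 kcal/mol.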